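Begin at the reactant end of the path, before any bond has started to change. There the molecule is `CCC(=O)[C:1]1=[N:6][C@H:5](C)[CH2:8]1`, and the other end of the path holds `CCC(=O)[C:1](/[N:6]=[CH:5]\C)=[CH2:8]`.

As drawn, from left to right, this step is a four-electron ring opening of a 1-azetine.

What does the reactant consist of? It holds a four-membered ring of three carbons and one nitrogen, with one double bond inside the ring. Going round the ring, one meets C1, N6, C5 and C8, and C8 is joined back to C1. The ring double bond is C1-N6. The ring bonds N6-C5, C8-C5 and C8-C1 are drawn single. Neither side of the reaction bears a formal charge.

Which groups sit on the reacting atoms? C1 carries a propanoyl group: the carbonyl carbon of that group is bonded directly to C1, and an ethyl group completes the ketone. C5 carries a methyl group and one hydrogen, and it is the stereocentre of the reactant. C8 is a methylene group with two hydrogens and no other substituent. N6 carries nothing beyond its two ring bonds.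

Which bond breaks? C8-C5 breaks. It is the ring bond that shares no atom with C1-N6. Once it has gone, the ring is open, and the four reacting atoms stand in a chain that runs C8, C1, N6, C5. No pair of atoms that was unbonded becomes bonded in this step, and no hydrogen changes its atom.

What becomes of the other three ring bonds? C8-C1 rises to a double bond. N6-C5 rises to a double bond. C1-N6 drops to a single bond. The product has a double bond at each end of the chain, and the two are linked through C1-N6.

What does the product carry at those atoms? C1 still bears the propanoyl group, and C8 is now a terminal methylene group on C1. C5 still bears its methyl group and its hydrogen, and as a carbon of a double bond it is a stereocentre no longer. The carbon-oxygen double bond and the ethyl group are drawn alike on both sides.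

How far a bond has come means the share that it has made of its change in Wiberg bond order between the path's two ends; energies are electronic, at B3LYP-D3(BJ)/def2-SVP, in the gas phase, counted from the minimum at the reactant end of the path. The barrier comes to 37.4 kcal/mol, the reaction energy to -6.2 kcal/mol. At the saddle point C8-C5 measures 2.16 Å (bond order 0.55).

The breaking bond has come 47% of its way at the saddle point; the 284 steps of its class computed alike show a median of 46%, eight of ten between 44% and 50%: this step lies inside that span. Halved at the median of their reaction energies, -6.2 kcal/mol, these steps show a median of 45% at the saddle points of the more downhill half and of 47% in the other half: in this class the bonds have come less far at the saddle points of the more downhill steps; this step is of the more downhill half. Its class beside two others computed alike, in the order of their median reaction energies; each gives that median and the median of how far the bonds have come at the saddle points: a 1,3-dipolar cycloaddition of a nitrile imine to an alkyne, 149 steps: -107.9 kcal/mol, 15%; a transfer of two hydrogens from an amine borane to an imine, 36 steps: -19.1 kcal/mol, 38%; this step's class, 284 steps: -6.2 kcal/mol, 46%. In this step's class the bonds have come within 4 points of the class's median in eight of ten or more of the steps: so much to allow for on a next step of the class; less far the more downhill that next step is.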